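`FC(F)(F)[C:9]#[N+:8][O-:2].CC/[CH:4]=[CH:3]/C=O>>CC[C@H:4]1[C:9](C(F)(F)F)=[N:8][O:2][C@@H:3]1C=O`

`[CH:9]#[N+:8][O-:2].CC/[CH:4]=[CH:3]/C=O>>CC[C@@H:4]1[CH:9]=[N:8][O:2][C@H:3]1C=O`

The two reactions drawn here belong to one class: read from left to right, each is a 1,3-dipolar cycloaddition of a nitrile oxide to an alkene.

The one change between the two drawings is the group on C9 of the nitrile oxide: a trifluoromethyl group in the trifluoromethyl member, a hydrogen in the hydrogen member. C9 is itself a reacting atom, so that group stands directly on a carbon that picks up a new bond. The rest of the nitrile oxide is the same in both: C9 is triple-bonded to N8, which carries the positive charge, and N8 is bonded to O2, which carries the negative charge. The partner is also the same molecule in both, a five-carbon aldehyde with a trans double bond between C4 and C3. C4 bears an ethyl group and C3 bears the aldehyde group. Two bonds form in each reaction, C9-C4 and O2-C3. Nothing is lost from either molecule. C9-N8 drops to a double bond and C4-C3 drops to a single bond. Each product is a single five-membered ring of C9, N8, O2, C3 and C4, with no formal charges left. In the ring, C4 holds the ethyl group, C3 the aldehyde group and C9 the varied group.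

Electronic energy and the level B3LYP-D3(BJ)/def2-SVP hold for every barrier here; the two barriers have one kind of zero: the separated molecules; no lower barrier is named where the two lie within 1.0 kcal/mol; each structure is the one optimised in the gas phase, and the solvent model is laid on it by a single point.

The barriers in the gas phase are 6.0 kcal/mol for the trifluoromethyl member and 9.3 kcal/mol for the hydrogen member; between the two lies a gap of 3.3 kcal/mol, the trifluoromethyl member being the lower.

In a conductor-like polarizable continuum model of toluene the barrier is 6.9 kcal/mol for the trifluoromethyl member and 10.3 kcal/mol for the hydrogen member: the trifluoromethyl member has the lower one, by 3.4 kcal/mol.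

Set against the gas phase, the conductor-like model of toluene moves the trifluoromethyl member's barrier by +0.9 kcal/mol and the hydrogen member's by +1.0 kcal/mol; with its sign, as the hydrogen member's barrier less the trifluoromethyl member's, the gap reads +3.3 kcal/mol and then +3.4 kcal/mol: a move of 0.1 kcal/mol.

Taking the counted pairs of the class together, 781 pairs of 884 reactions, by size, the median move is 0.9 kcal/mol for a barrier and 0.2 kcal/mol for a gap, and eight gaps of ten move by 0.4 kcal/mol or less; among the 445 pairs with a called gap in the gas phase the order is the same in the conductor-like model of toluene for 420, the other way round for none and too close to call for 25; the count holds this pair too.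

If a further pair of this class is in question, the gap in the conductor-like model of toluene is estimated as the gap in the gas phase, plus or minus 0.4 kcal/mol in eight cases of ten; against a gap's 0.2 kcal/mol, a barrier's own median move is 0.9 kcal/mol: twice as much or more; what is counted is how the change of medium carries through a pair, not the error of the continuum model.

This pair's own move of the gap, 0.1 kcal/mol, lies within the 0.4 kcal/mol of eight in ten; and the order stands: the lower barrier is the trifluoromethyl member's in the gas phase and in the conductor-like model of toluene.

How often such an estimate holds was counted on some computed cases of the class; for further cases it may hold less often.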